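What strikes a forecaster first on seeing `COc1cccc(C[S:4]C)c1.N#C[CH2:5][Br:7]>>COc1cccc(C[S@@+:4](C)[CH2:5]C#N)c1.[Br-:7]`? Two neutral molecules stand on the left, and a cation and a bromide ion stand on the right.

As drawn, from left to right, this step is a bimolecular alkylation of a sulfide by an alkyl halide to a sulfonium salt. Partner A is `COc1cccc(C[S:4]C)c1`, which bears S4, and partner B is `N#C[CH2:5][Br:7]`, which bears C5 and Br7.

What should set the height of the barrier? The forecaster reasoned that a polar medium should favour the transition state over the separated molecules. Sulfur was expected to be a soft nucleophile, reasonable but not strong. Its methyl and benzyl groups should give it a mild push. The forecaster thought that the cyano group next to C5 should make this carbon readier for attack than the carbon of a simple alkyl bromide, and that bromide should leave easily. From these points the forecaster inferred a figure for the barrier.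

What should the transition state look like? The forecaster pictured a fairly symmetric substitution. The carbon-bromine bond should be stretched from its resting length, and the sulfur-carbon bond should still be long against its final length. The forecaster reasoned that charge should develop somewhat slowly between neutral partners, and that the transition state should stand central.

Now to the calculation, and to the two partners as they meet. Which frontier orbitals face each other across the gap? The calculation places the HOMO of partner A at -6.2 eV at B3LYP-D3(BJ)/ma-def2-SVP (with p functions on hydrogen) and the LUMO of partner B at -1.8 eV at B3LYP-D3(BJ)/ma-def2-SVP (with p functions on hydrogen). The gap from the HOMO of partner B to the LUMO of partner A at B3LYP-D3(BJ)/ma-def2-SVP (with p functions on hydrogen), 7.6 eV, is larger than the gap from the HOMO of partner A to the LUMO of partner B at B3LYP-D3(BJ)/ma-def2-SVP (with p functions on hydrogen), 4.3 eV.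

How high is the climb to the transition state? For the heights that come, barriers are counted from the separated molecules; unless something else is named they are given in electronic energy, in a conductor-like polarizable continuum model of acetonitrile, at ωB97M-V/def2-TZVP//B3LYP-D3(BJ)/ma-def2-SVP (with p functions on hydrogen); the geometries were optimised in that medium too. Several methods speak to this climb: keeping the structures of the saddle point and of the minima on both sides as B3LYP-D3(BJ)/ma-def2-SVP (with p functions on hydrogen) gave them, the barrier in electronic energy above the separated molecules in a conductor-like polarizable continuum model of acetonitrile is 8.5 kcal/mol at B3LYP-D3(BJ)/ma-def2-SVP (with p functions on hydrogen), 8.8 kcal/mol at B3LYP-D3(BJ)/def2-TZVP, 12.2 kcal/mol at PBE0-D3(BJ)/def2-TZVP, 18.4 kcal/mol at ωB97X-D/def2-TZVP and 18.2 kcal/mol at ωB97M-V/def2-TZVP. The blind forecast of 20.0 kcal/mol for the barrier in electronic energy above the separated molecules at ωB97M-V/def2-TZVP//B3LYP-D3(BJ)/ma-def2-SVP (with p functions on hydrogen) in a conductor-like polarizable continuum model of acetonitrile lies 1.8 kcal/mol over the calculated value and counts as a hit.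

What is the balance between the two sides of the arrow? The computed value is a reaction energy in electronic energy between the separate, relaxed molecules of the two sides at ωB97M-V/def2-TZVP//B3LYP-D3(BJ)/ma-def2-SVP (with p functions on hydrogen) in a conductor-like polarizable continuum model of acetonitrile that comes to -3.0 kcal/mol.

Does anything lie between the reactants and the products? The path runs in one stage. The saddle point on this path has a single imaginary frequency of 427i cm-1, and its geometry shows an angle S4-C5-Br7 of 172° at the transition state.

How long are the two bonds at that point? S4-C5 is the bond that forms. Its reference here is an S4-C5 distance of 1.84 Å at the product end of the path. The saddle point has an S4-C5 distance of 2.44 Å at the transition state. The forecast of 2.35 Å for S4-C5 is 0.09 Å shorter than the calculated value and counts as a hit.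

C5-Br7 is the bond that breaks. Its reference here is a C5-Br7 distance of 1.97 Å at the reactant end of the path. The optimised saddle point has a C5-Br7 distance of 2.50 Å at the transition state. The forecast of 2.45 Å for C5-Br7 is 0.05 Å shorter than the calculated value and counts as a hit.

Where does the charge sit? Charges are IAO charges and bond orders are Wiberg bond orders in the IAO basis, at B3LYP-D3(BJ)/ma-def2-SVP (with p functions on hydrogen). For sulfur the pair of values is S4 with a charge of 0.04 e at the reactant end of the path and S4 with a charge of 0.33 e at the transition state. The bromine shows Br7 with a charge of -0.03 e at the reactant end of the path and Br7 with a charge of -0.54 e at the transition state. The attacked carbon has C5 with a charge of -0.30 e at the reactant end of the path and C5 with a charge of -0.22 e at the transition state.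

How far have the two bonds come? The saddle point carries a bond order of 0.40 for S4-C5 and a bond order of 0.44 for C5-Br7. S4-C5 stands at 42% of its change in bond order, and C5-Br7 stands at 55% of its change in bond order. The two forming and breaking bonds have made 49% of their change in bond order on average, and the structure has a synchronicity of 0.86 at the transition state. The blind forecast that the transition state would be central holds: the transition state is central.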